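Let us start with the bonds, and you can follow them on `Cl/[CH:1]=[CH:5]/[CH:7]=[CH2:9].COC(=O)[C:8](Cl)=[CH2:3]>>COC(=O)[C@:8]1(Cl)[C@H:1](Cl)[CH:5]=[CH:7][CH2:9][CH2:3]1`. Two new bonds have to be made: C9-C3 forms and C1-C8 forms. Nothing is broken outright. In the diene `[CH2:9]=[CH:7]/[CH:5]=[CH:1]/Cl`, C9-C7 drops to a single bond and C5-C1 drops to a single bond, while C7-C5 rises to a double bond. In the other partner, `[CH2:3]=[C:8](Cl)C(=O)OC`, C3-C8 drops to a single bond. What do the reacting atoms look like at the saddle point? They form a ring of six atoms, the diene is s-cis, and the approach is endo. The product `COC(=O)[C@@:8]1(Cl)[CH2:3][CH2:9][CH:7]=[CH:5][C@H:1]1Cl` carries one chlorine on C1 and, on C8, a second chlorine beside the ester group.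

Now you want to know how high the barrier is. But which barrier? Counted from where, and with which method? One saddle point can be quoted in several ways, and you need a convention before any value makes sense. Here is ours: unless something else is named, an energy here is an electronic energy at ωB97M-V/def2-TZVP on geometries from B3LYP-D3(BJ)/def2-SVP in the gas phase, and a barrier is counted from the separated molecules.

With that settled, the calculation finds a barrier of 16.3 kcal/mol in electronic energy above the separated molecules at ωB97M-V/def2-TZVP//B3LYP-D3(BJ)/def2-SVP in the gas phase.

Is that the only honest way to count? The two partners can meet and form a complex on their way to the saddle point, and that complex is a starting point of its own. Counting from there, you get a barrier of 18.4 kcal/mol in electronic energy above the complex of the two partners at ωB97M-V/def2-TZVP//B3LYP-D3(BJ)/def2-SVP in the gas phase.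

How far apart do the two zeros lie at the method that supplied the geometries? There, counted from the complex of the two partners the barrier in electronic energy at B3LYP-D3(BJ)/def2-SVP in the gas phase is 5.7 kcal/mol higher than counted from the separated molecules. The depth of the complex is no sharp number here: in a double-zeta basis close partners borrow each other's basis functions, and that lowers both the complex and the transition state by a few kcal/mol against the separated molecules.

Next question: what happens when you keep every geometry frozen and only change the method for the energy? Side by side, with the saddle point and the minima on both sides kept as optimised at B3LYP-D3(BJ)/def2-SVP, the barrier in electronic energy above the separated molecules in the gas phase comes to 7.6 kcal/mol at B3LYP-D3(BJ)/def2-SVP, 20.1 kcal/mol at B3LYP/6-31G(d), 12.5 kcal/mol at B3LYP-D3(BJ)/def2-TZVP, 10.0 kcal/mol at PBE0-D3(BJ)/def2-TZVP and 16.3 kcal/mol at ωB97M-V/def2-TZVP.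

You can also read each of these as a shift against the geometry's own method. Taking the variant of the same functional in another basis, set against B3LYP-D3(BJ)/def2-SVP, B3LYP-D3(BJ)/def2-TZVP//B3LYP-D3(BJ)/def2-SVP raises the barrier, counted from the separated molecules, by 4.9 kcal/mol, both in electronic energy in the gas phase. Changing the functional as well, set against B3LYP-D3(BJ)/def2-SVP, PBE0-D3(BJ)/def2-TZVP//B3LYP-D3(BJ)/def2-SVP raises the barrier, counted from the separated molecules, by 2.4 kcal/mol, both in electronic energy in the gas phase. And for the remaining one, set against B3LYP-D3(BJ)/def2-SVP, B3LYP/6-31G(d)//B3LYP-D3(BJ)/def2-SVP raises the barrier, counted from the separated molecules, by 12.5 kcal/mol, both in electronic energy in the gas phase.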